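Which bonds change when this ring gives up sulfur dioxide, and how far apart do its two computed barriers lie?

Start with the drawing, `CC(C)O[C:4]1=[CH:3][CH:6]=[C:1](C)[CH2:9][S:7](=O)(=O)[CH2:8]1>>CC(C)O[C:4](/[CH:3]=[CH:6]\[C:1](C)=[CH2:9])=[CH2:8].O=[S:7]=O`, and with what sits on the atoms that react. S7 bears two oxo oxygens and is bonded to the methylene carbons C8 and C9. C8 is joined to C4, which carries the isopropoxy group, and C9 is joined to C1, which carries the methyl group. As drawn, from left to right, this step is a cheletropic loss of sulfur dioxide from a 2,7-dihydrothiepine 1,1-dioxide to a hexa-1,3,5-triene whose middle double bond is cis along the chain.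

The seven-membered ring of `C[C:1]1=[CH:6][CH:3]=[C:4](OC(C)C)[CH2:8][S:7](=O)(=O)[CH2:9]1` runs S7, C8, C4, C3, C6, C1, C9, with double bonds at C4-C3 and C6-C1 and a single bond at C3-C6 between them. Two bonds break, C8-S7 and C9-S7, and S7 leaves with its two oxygens as `O=S=O`. C4-C3 drops to a single bond, and C6-C1 drops to a single bond. C3-C6 rises to a double bond. C8-C4 and C1-C9 each rise to a double bond. The product `[CH2:9]=[C:1](C)/[CH:6]=[CH:3]\[C:4](=[CH2:8])OC(C)C` is an open chain with C8 and C9 as its two methylene ends.

Geometries from B3LYP-D3(BJ)/def2-SVP; on them electronic energies in the gas phase, barriers from the reactant at its lowest located minimum. 18.6 kcal/mol at B3LYP-D3(BJ)/def2-SVP, 24.2 kcal/mol at B3LYP-D3(BJ)/def2-TZVP: this step's barrier moves by +5.6 kcal/mol between the two. In its class 137 steps are computed alike, median move +4.9 kcal/mol; eight of ten moves range from +4.3 kcal/mol to +5.3 kcal/mol: this step lies over the upper end of that span. For a next step of this class computed alike, add the class's median to its barrier at B3LYP-D3(BJ)/def2-SVP and allow 0.6 kcal/mol either way for the barrier at B3LYP-D3(BJ)/def2-TZVP: the sum lay that near in eight of ten or more of the steps counted. The bare distance between this step's two barriers is 5.6 kcal/mol; with the median added the sum reads 23.5 kcal/mol and misses by 0.7 kcal/mol: outside the allowance. This step is one of the 137 steps counted. B3LYP-D3(BJ)/def2-TZVP puts this step's barrier too low: on the same geometries ωB97M-V/def2-TZVP gives 36.5 kcal/mol.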